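What happens to the atoms of this cyano-bearing ether when it rearranges, and which bonds change between them?

Let us start with what the drawing of the reactant, `CO[C:4]([O:3][C@H:8](C#N)[CH:1]=[CH2:9])=[CH2:2]`, puts at each reacting atom. C4 carries a methoxy group and O3, and a double bond joins it to C2, a methylene end with hydrogens alone. O3 links C4 to C8. C8 is a stereocentre: it bears one hydrogen, a cyano group, O3 and C1. C1 carries one hydrogen and a double bond to C9, a second methylene end. Read along the chain, the reacting atoms run C2, C4, O3, C8, C1, C9, six in a row, with a double bond at each end. The step as drawn is `CO[C:4]([O:3][C@H:8](C#N)[CH:1]=[CH2:9])=[CH2:2]>>CO[C:4](=[O:3])[CH2:2][CH2:9]/[CH:1]=[CH:8]/C#N`. As drawn, from left to right, this step is a Claisen-type [3,3]-sigmatropic rearrangement of an allyl vinyl or allyl aryl ether, sulfide or amine.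

Now to the bonds. The two methylene ends are joined: C2-C9 forms, a new carbon-carbon bond. O3-C8 breaks. Four other bonds change their order. C4-O3 rises to a double bond, and C2-C4 drops to a single bond. C8-C1 rises to a double bond, and C1-C9 drops to a single bond. In the calculation, the six reacting atoms form a ring at the saddle point, and its shape is a boat. What is new in the product, `CO[C:4](=[O:3])[CH2:2][CH2:9]/[CH:1]=[CH:8]/C#N`, is a methyl ester at C4, with O3 now the carbonyl oxygen and the methoxy group still in place; C2 and C9 are now methylene links in a chain; and C8, no longer a stereocentre, is an alkene carbon bearing the cyano group and one hydrogen, with the chain on C1 trans to the cyano group as drawn.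

On geometries from B3LYP-D3(BJ)/def2-SVP throughout: electronic energies in the gas phase, with barriers from the reactant at its lowest located minimum. 20.0 kcal/mol at B3LYP/def2-SVP, 17.5 kcal/mol at B3LYP-D3(BJ)/def2-SVP: this step's barrier moves by -2.5 kcal/mol between the two. For that change the class's median is -3.3 kcal/mol over 2,091 steps computed alike; eight of ten lie between -5.2 kcal/mol and -1.6 kcal/mol; this step lies inside that span. For a next step of this class computed alike: add the class's median to the barrier at B3LYP/def2-SVP and allow for 1.9 kcal/mol: so near the sum came to the barrier at B3LYP-D3(BJ)/def2-SVP in eight of ten or more of these steps. Tried on this step: 16.7 kcal/mol expected, 17.5 kcal/mol found at B3LYP-D3(BJ)/def2-SVP: off by 0.8 kcal/mol, inside the allowance.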